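`O=[C:1]=[CH:2]Br.COC(=O)OC[CH:8]=[O:5]`

Notes to self on this one. Two bonds to make, C2-C8 and C1-O5, and two bonds that each drop to a single bond, C2-C1 and C8-O5, all in `O=[C:1]=[CH:2]Br.COC(=O)OC[CH:8]=[O:5]>>COC(=O)OC[C@@H:8]1[C@@H:2](Br)[C:1](=O)[O:5]1`. The step drawn here, read from left to right, is a [2+2] cycloaddition of a ketene with a carbonyl compound to a beta-lactone.

Read the partners off the drawing. In `O=[C:1]=[CH:2]Br`, C1 is double-bonded to C2 and also to its own oxygen, and C2 carries the bromine and one hydrogen. In `COC(=O)OC[CH:8]=[O:5]`, C8 is double-bonded to O5 and carries one hydrogen and a methylene group, and that methylene leads through an oxygen into the methyl carbonate. None of the carbonate's bonds has to change. So the new connections run crosswise: C2 goes to C8, and C1 goes to O5.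

The product `COC(=O)OC[C@H:8]1[O:5][C:1](=O)[C@@H:2]1Br` has a four-membered ring of three carbons and one oxygen. Bromine and the carbonate side chain sit on neighbouring ring carbons, and the ring also holds a lactone carbonyl. In the drawing, C2 and C8 are both stereocentres. C1 keeps its own oxygen as a carbonyl oxygen, and O5 becomes the ring oxygen.

Open points for the path. Where does the transition state lie? How high is the climb to it? Do the two new bonds change in one go or one after the other? And what does the whole step give back at the far end?

Conventions, so that I can read this again later. What follows is electronic energy at B3LYP-D3(BJ)/def2-SVP in the gas phase wherever nothing else is named, with each barrier counted from the complex of the two partners. Also, by bond order is meant the Wiberg bond order in the IAO basis, by charge the IAO charge.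

Now walk the path from the reactant end. The two distances to watch are C2 to C8 and C1 to O5, along with the bond order of each contact. At 2% of the stretch of the path in which the bonds change the electronic energy at B3LYP-D3(BJ)/def2-SVP in the gas phase is 11.0 kcal/mol above the complex of the two partners, with C2-C8 at 2.56 Å (bond order 0.06), C1-O5 at 2.35 Å (0.06).

Next stop is the top of the climb. Where on the path is it? The transition state lies at 33% of the stretch of the path in which the bonds change. Judged by how far the bond changes have come, the transition state is early. The calculation puts the height at a 21.0 kcal/mol barrier in electronic energy above the complex of the two partners at B3LYP-D3(BJ)/def2-SVP in the gas phase. Right beside it goes the second level, with a 23.1 kcal/mol barrier in electronic energy above the complex of the two partners at ωB97M-V/def2-TZVP//B3LYP-D3(BJ)/def2-SVP in the gas phase.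

Then the question of the two new bonds. How do they compare at the saddle point? At the transition state, C1-O5 and C2-C8 are about equally far along. And over the whole stretch? Along the path the bonds change in one stage. One mark for each new bond is worth writing down. C2-C8 reaches half of its change at 42% of the stretch of the path in which the bonds change. For the other one, C1-O5 reaches half of its change at 41% of that stretch.

Past the top, go back to the same two contacts between the ring atoms and read their distances and bond orders once more. At 74% of the stretch of the path in which the bonds change the electronic energy at B3LYP-D3(BJ)/def2-SVP in the gas phase is 3.3 kcal/mol below the complex of the two partners, with C2-C8 at 1.70 Å (bond order 0.88), C1-O5 at 1.42 Å (0.91). The point at 74% of that stretch is not the path's end: its energy stands 26.8 kcal/mol above the minimum at the product end of the path. The calculation gives a reaction energy in electronic energy between the minima at the two ends of the path at B3LYP-D3(BJ)/def2-SVP in the gas phase that comes to -30.1 kcal/mol.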